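`O=[C:3]=[CH:1]Br.FC(F)(F)c1cccc([CH:8]=[O:2])c1`

On one side, a bromine and a hydrogen sit on C1, and C1 is double-bonded to C3, the central carbon of a ketene, which carries its own oxygen and no other group. On the other side, C8 is an aldehyde carbon that carries a hydrogen and a benzene ring, and O2 is the aldehyde oxygen, double-bonded to C8 and carrying nothing else. That benzene ring has a trifluoromethyl group in the meta position relative to C8, so the group stands on the ring and off the reacting atoms.

The two molecules are bromoketene, `O=[C:3]=[CH:1]Br`, and a trifluoromethyl-substituted benzaldehyde, `FC(F)(F)c1cccc([CH:8]=[O:2])c1`. The whole change as drawn is `O=[C:3]=[CH:1]Br.FC(F)(F)c1cccc([CH:8]=[O:2])c1>>O=[C:3]1[C@H:1](Br)[C@@H:8](c2cccc(C(F)(F)F)c2)[O:2]1`.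

Every atom of both molecules ends up in one product, and nothing leaves. A new bond, C1-C8, forms between the bromine-bearing carbon and the aldehyde carbon. A second new bond, C3-O2, forms between the central ketene carbon and the aldehyde oxygen. In the same step, C1-C3 drops to a single bond and C8-O2 drops to a single bond.

The product, `O=[C:3]1[C@H:1](Br)[C@@H:8](c2cccc(C(F)(F)F)c2)[O:2]1`, is a beta-lactone. Its ring holds four atoms. Those atoms are C3, C1, C8 and O2, in that order around the ring. C3 is now the lactone carbonyl carbon, and the old ketene oxygen stays on it as the carbonyl oxygen outside the ring. The bromine and its hydrogen stay on C1, right next to that carbonyl carbon. The benzene ring, with its trifluoromethyl group still meta, stays on C8 along with the former aldehyde hydrogen, and C8 is bonded to the ring oxygen O2. C1 and C8 are both stereocentres in the product, each drawn with a defined configuration.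

A card of this reaction's class is counted over 40 reactions that we have computed ourselves, each with a path that joins its two ends; each is, as drawn, a [2+2] cycloaddition of a ketene with a carbonyl compound to a beta-lactone; all of them pair a monosubstituted ketene with an aromatic aldehyde; the same holds of this reaction, which is not one of them. A barrier counts from the separated molecules; all energies are electronic, at ωB97M-V/def2-TZVP//B3LYP-D3(BJ)/def2-SVP in the gas phase. The card's median barrier, 19.0 kcal/mol, serves as the estimate for this reaction; eight of ten of the card's barriers lie between 12.4 kcal/mol and 24.0 kcal/mol. Tried on its own members, each left out in turn, the median of the others misses the calculated barrier by 3.7 kcal/mol on the mean; 30% of these estimates lie within two kcal/mol. For this reaction the calculation gives a barrier of 18.2 kcal/mol. That lies inside the span of the card's middle eight tenths. The estimate came out 0.8 kcal/mol too high, a miss smaller than the card's mean error of 3.7 kcal/mol. At the saddle point, for C1-C8 eight of ten of the card's reactions have 2.45 Å to 2.60 Å; their median, the estimate, is 2.54 Å, and the calculation gives 2.54 Å, 0.00 Å from it; for C3-O2 eight of ten of the card's reactions have 1.62 Å to 1.78 Å; their median, the estimate, is 1.70 Å, and the calculation gives 1.62 Å, 0.08 Å from it. C1-C8 is the longer of the two forming bonds in the card's estimate and in the calculation alike. The saddle point is early, judged by how far the bond changes have come.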